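Exam question: trace the step `C[C:9]1=[N+:4]([O-:7])CCC1.CC(=O)[C:1](C)=[CH2:8]>>CC(=O)[C@:1]1(C)[O:7][N:4]2CCC[C@@:9]2(C)[CH2:8]1` along its path, and state where the transition state lies and in which order the new bonds change.

The structures come first. In `C[C:9]1=[N+:4]([O-:7])CCC1`, C9 carries a methyl group and is double-bonded to N4; N4 bears the formal positive charge, and three methylene groups link it back to C9 in the ring. O7 sits on N4 and bears the formal negative charge. In `CC(=O)[C:1](C)=[CH2:8]`, C1 carries a methyl group and an acetyl group and is double-bonded to C8, a methylene end with no other group on it. Of the four atoms that gain a new partner, C9 and C1 each carry a methyl group, and only C1 carries the acetyl group.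

As drawn, from left to right, this step is a 1,3-dipolar cycloaddition of a nitrone to an alkene.

Two bonds form, C9-C8 and O7-C1. C9-N4 drops to a single bond, and C8-C1 drops to a single bond. In `CC(=O)[C@:1]1(C)[O:7][N:4]2CCC[C@@:9]2(C)[CH2:8]1` the atoms C1, O7, N4, C9 and C8 stand in one new ring, and C1 still carries the acetyl group. At the transition state the reacting atoms form a ring of five atoms; it is exo, with the acetyl group as reference group, and s-cis.

Here the level is B3LYP-D3(BJ)/def2-SVP in the gas phase, energies are told in electronic energy and a barrier is measured from the complex of the two partners, save where something else is named. By bond order is meant the Wiberg bond order in the IAO basis, by charge the IAO charge.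

The pairs to watch are C9 with C8 and O7 with C1. At 1% of the stretch of the path in which the bonds change, the electronic energy at B3LYP-D3(BJ)/def2-SVP in the gas phase is 6.9 kcal/mol above the complex of the two partners, with C9-C8 at 2.68 Å (bond order 0.06), O7-C1 at 2.64 Å (0.04).

Where does the transition state lie? The transition state comes at 46% of the stretch of the path in which the bonds change. This saddle point carries a barrier of 18.5 kcal/mol in electronic energy above the complex of the two partners at B3LYP-D3(BJ)/def2-SVP in the gas phase. A second calculation on the same geometry gives a barrier of 21.8 kcal/mol in electronic energy above the complex of the two partners at ωB97M-V/def2-TZVP//B3LYP-D3(BJ)/def2-SVP in the gas phase.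

How far have the two forming bonds come by then? Early or late is judged here by the bond orders: on average the two forming bonds have come 41% of their way at the transition state (early under 40%, late over 60%), which makes it central; the place on the way, in per cent of the stretch, is a second measure.

Which of C9-C8 and O7-C1 has come further there? At the transition state, O7-C1 is less advanced than C9-C8.

And do the two bonds change together or one after the other? Along the path C9-C8 changes before O7-C1. In numbers, C9-C8 has made half of its change by 46% of the stretch of the path in which the bonds change, and O7-C1 has made half of its change by 64% of that stretch. The path runs in one stage.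

The next point to read is again one of C9 with C8 and O7 with C1. At 74% of the stretch of the path in which the bonds change, the electronic energy at B3LYP-D3(BJ)/def2-SVP in the gas phase is 8.4 kcal/mol above the complex of the two partners, with C9-C8 at 1.65 Å (bond order 0.87), O7-C1 at 1.92 Å (0.58).

The path goes on beyond the point at 74% of that stretch: the energy there is still 22.6 kcal/mol above the minimum at the product end of the path. The whole step comes out with a -14.2 kcal/mol reaction energy in electronic energy between the minima at the two ends of the path at B3LYP-D3(BJ)/def2-SVP in the gas phase.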